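`CC[C:8]1([N+:4](=[O:3])[O-:9])CCCC[CH2:5]1`

Notes to self, nitroalkane step. The reacting carbon C8 is a ring carbon with no hydrogen on it: it carries an ethyl group and a nitro group, and its ring neighbour C5 is a methylene carbon, one of whose hydrogens is named H5. The reaction as drawn: `CC[C:8]1([N+:4](=[O:3])[O-:9])CCCC[CH2:5]1>>CC[C:8]1=[CH:5]CCCC1.[N:4](=[O:3])[OH:9]`. As drawn, from left to right, this step is a five-centre loss of nitrous acid from a nitroalkane. The ring of the reactant is six-membered and all carbon. In the nitro group, N4 bears the formal plus charge, O3 is double-bonded to N4, and O9 bears the formal minus charge. H5 passes from C5 to O9: the C5-H5 bond breaks and the H5-O9 bond forms. The C8-N4 bond breaks, which takes the nitro nitrogen and both its oxygens off the ring. C5-C8 rises to a double bond. One product, `CC[C:8]1=[CH:5]CCCC1`, is a cyclohexene in which C8 bears the ethyl group and C5 a single hydrogen; the other, `[O:3]=[N:4][OH:9]`, is nitrous acid, with no formal charge on N4 or O9. Geometries from B3LYP-D3(BJ)/def2-SVP; on them electronic energies in the gas phase, barriers from the reactant at its lowest located minimum. Between B3LYP-D3(BJ)/def2-SVP and B3LYP-D3(BJ)/def2-TZVP this step's barrier moves by -3.0 kcal/mol: from 44.6 kcal/mol to 41.6 kcal/mol. In its class the 94 steps computed alike have a median move of -1.6 kcal/mol; eight of ten moves range from -2.5 kcal/mol to -0.7 kcal/mol: this step lies under the lower end of that span. For a next step of this class computed alike, add the class's median to its barrier at B3LYP-D3(BJ)/def2-SVP and allow 0.9 kcal/mol either way for the barrier at B3LYP-D3(BJ)/def2-TZVP: it held in eight of ten or more of these steps. If nothing is added, this step's barrier at B3LYP-D3(BJ)/def2-SVP is 3.0 kcal/mol off the one at B3LYP-D3(BJ)/def2-TZVP; the sum comes to 43.0 kcal/mol with the median, 1.4 kcal/mol away: outside the allowance. This step is itself among the 94 steps counted.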